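`C[C:5](=[S:4])[O:7][c:1]1ccccc1Oc1ccccc1`

Let's start with what stays the same in both reactions. A benzene ring carries the oxygen O7 at its carbon C1, and O7 is bonded to C5, a carbon that also holds a methyl group and a double bond to the sulfur S4. In the step, the sulfur ends up on the ring: C1-S4 forms and C1-O7 breaks, while C5-S4 drops to a single bond and O7-C5 rises to a double bond. Here is the phenoxy member, `C[C:5](=[S:4])[O:7][c:1]1ccccc1Oc1ccccc1>>C[C:5]([S:4][c:1]1ccccc1Oc1ccccc1)=[O:7]`, and here is the acetyl member, `CC(=O)c1cccc[c:1]1[O:7][C:5](C)=[S:4]>>CC(=O)c1cccc[c:1]1[S:4][C:5](C)=[O:7]`.

What has been changed? One group, and you can read it off the two drawings. On the ring carbon next to C1, the phenoxy member has a phenoxy group and the acetyl member has an acetyl group. Neither group sits on an atom that gains or loses a bond; each stands next to C1, the carbon where the forming and breaking bonds meet.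

That leaves you with some open questions. What does the swap do to the barrier? How far has each bond at C1 come at the transition state? How evenly do the bonds change, and where does the step end?

Take the barrier to begin with. All energies from here on share one convention, the setting, unless another is named: electronic energy, ωB97M-V/def2-TZVP//B3LYP-D3(BJ)/def2-SVP, the gas phase, with a barrier measured from the reactant at its lowest located minimum. Now make the swap on the ring: going from the phenoxy member to the acetyl member lowers the barrier in electronic energy above the reactant at its lowest located minimum at ωB97M-V/def2-TZVP//B3LYP-D3(BJ)/def2-SVP in the gas phase by 4.6 kcal/mol, from 44.1 kcal/mol to 39.5 kcal/mol.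

Turn to the transition states, one bond at a time. You need a yardstick for how far a bond has come, and here the bond orders are of Wiberg's kind, in the IAO basis, at B3LYP-D3(BJ)/def2-SVP. The group stands next to C1, and sulfur is the new partner of that carbon. Take C1-S4: the share of its change in bond order that C1-S4 has made at the transition state of the phenoxy member, 53%, is smaller than that at the transition state of the acetyl member, 59%. And C1-O7, the bond being lost from C1? The two members are about the same in the mean share of their change in bond order that the two forming and breaking bonds have made and the share of its change in bond order that C1-O7 has made, all at the transition state. How do the two bonds stand against each other in the phenoxy member? C1-O7 and C1-S4 are about equally far along at the transition state of the phenoxy member.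

How evenly do the bonds change across the pair? In the calculation, the synchronicity at the transition state of the acetyl member, 0.93, is smaller than that at the transition state of the phenoxy member, 0.99. Where does the saddle point lie on the path? The transition state is central in both members.

And where does the step end? Both reactions finish with S4 on C1 and O7 doubly bonded to C5, and the reaction energy in electronic energy between the reactant and the product, each at its lowest located minimum at ωB97M-V/def2-TZVP//B3LYP-D3(BJ)/def2-SVP in the gas phase for the acetyl member, -11.3 kcal/mol, is higher than that for the phenoxy member, -13.3 kcal/mol.

One last look at the two barriers: the barrier in electronic energy above the reactant at its lowest located minimum at B3LYP-D3(BJ)/def2-SVP in the gas phase for the phenoxy member, 41.9 kcal/mol, is higher than that for the acetyl member, 38.9 kcal/mol.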